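Student: When `CC(C)=N` and `CC(N)=O` combine to give `CC(=O)NC(C)(C)N`, what happens to the bonds along the way, and how high is the hill?

Start with what the drawings show. In the imine `C[C:6](C)=[NH:1]`, C6 carries two methyl groups and is doubly bonded to N1, which bears one hydrogen. In the amide `C[C:9](=O)[NH2:8]`, C9 carries a methyl group and the carbonyl oxygen, and it is singly bonded to N8, which bears two hydrogens. In the product `C[C:9](=O)[NH:1][C:6](C)(C)[NH2:8]`, N1 sits between C9 and C6, and N8 has moved onto C6 with both of its hydrogens. N1 keeps its one hydrogen too, so no proton moves. The bond changes can be named one by one. C6-N8 forms. N1-C9 forms. C9-N8 breaks. C6-N1 drops to a single bond. The four reacting atoms, C6, N1, C9 and N8, form a ring of four atoms at the transition state.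

What would one expect from the structures alone? A forecaster who saw no number reasoned that a four-centred exchange offers poor orbital overlap. It reasoned that the link between C9 and N8 is a stabilised amide bond that should be costly to give up. It thought that N8 should be a weak nucleophile, since its lone pair was thought to be spread into the carbonyl group. It reasoned that C6 would be only a mild electrophile. From all this the forecaster expected a barrier above that of ordinary additions. On sequence, the forecaster pictured N1 moving onto C9 as the opening motion, because the lone pair on N1 should be available and C9 should be the best acceptor at hand. It thought that this would weaken the link from C9 to N8 and free the lone pair on N8, and that N8 would only then swing over to C6. The forecaster therefore expected a late transition state and a path in two stages over a single barrier.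

Now walk the path. Two conventions come in here: the level is B3LYP-D3(BJ)/def2-SVP in the gas phase and the energies are given in electronic energy, unless something else is named; a barrier is counted from the complex of the two partners. Also, the bond orders are of Wiberg's kind, in the IAO basis and the charges are IAO charges.

Look at the top of the hill, and there at the three bonds around the ring: at 37% of the stretch of the path in which the bonds change the electronic energy at B3LYP-D3(BJ)/def2-SVP in the gas phase is 51.2 kcal/mol above the complex of the two partners, with C6-N8 at 1.89 Å (bond order 0.48), N1-C9 at 1.84 Å (0.48), C9-N8 at 1.58 Å (0.78). As to location, the transition state lies at 37% of the stretch of the path in which the bonds change. On the position of the saddle point, the blind forecast that the transition state would be late does not hold: judged by how far the bond changes have come, the transition state is central.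

That point defines the climb, for which the calculation gives a barrier in electronic energy above the complex of the two partners at B3LYP-D3(BJ)/def2-SVP in the gas phase that comes to 51.2 kcal/mol. A single-point energy on the same geometry yields a barrier in electronic energy above the complex of the two partners at ωB97M-V/def2-TZVP//B3LYP-D3(BJ)/def2-SVP in the gas phase that comes to 51.5 kcal/mol. Regarding the height, the blind forecast of 42.0 kcal/mol for the barrier in electronic energy above the complex of the two partners at B3LYP-D3(BJ)/def2-SVP in the gas phase was 9.2 kcal/mol too low.

Next, watch the separation of C9 and N8 and the two new contacts at the product end of the stretch: at 99% of the stretch of the path in which the bonds change the electronic energy at B3LYP-D3(BJ)/def2-SVP in the gas phase is 6.9 kcal/mol above the complex of the two partners, with C6-N8 at 1.47 Å (bond order 1.00), N1-C9 at 1.43 Å (1.03), C9-N8 at 2.41 Å (0.04).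

Do the bonds change one after the other? For each bond the calculation locates a midpoint of change: C6-N8 reaches half of its change at 37% of the stretch of the path in which the bonds change, and N1-C9 reaches half of its change at 43% of that stretch. For the amide link, C9-N8 reaches half of its change at 49% of that stretch. Concerning the sequence, the blind forecast that N1-C9 would change before C6-N8 along the path is one that the numbers lean against: the midpoints put C6-N8 ahead, though it does not lead by enough on every measure for a firm call.

The forecast that the path would run in two stages does not hold: the path has a single stage.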